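`C=[CH:1]C.[H]/N=[C:2](\C)[NH2:8]`

Start with the ring of four atoms at the saddle point in which the bonds change, C1, C2, N8 and H1, and with the reaction as drawn: `C=[CH:1]C.[H]/N=[C:2](\C)[NH2:8]>>[H]/N=[C:2](\C)[C:1](=C)C.[NH3:8]`. The bonds that change in this step: a carbon-carbon bond forms, a hydrogen-nitrogen bond forms, a carbon-hydrogen bond breaks and a carbon-nitrogen bond breaks; the members of its class, steps that start from two molecules, drawn from a public data set and recomputed here, share this pattern. The class takes in which changing bonds share an atom and leaves out all else in a structure; in size the members go up to 10 non-hydrogen atoms.

What do you have on the left? One molecule is propene, `C=[CH:1]C`, a three-carbon alkene. The other is acetamidine, `[H]/N=[C:2](\C)[NH2:8]`, in which one carbon carries a methyl group, a doubly bonded imine nitrogen and an amino group. Now find the reacting atoms. C1 is the middle carbon of propene: it bears a methyl group, the double bond to the methylene end, and the hydrogen H1. C2 is the central carbon of acetamidine, and N8 is the nitrogen of its amino group, joined to C2 by a single bond. Which bonds are lost? C1-H1 breaks on the propene side, and C2-N8 breaks on the acetamidine side. Which bonds are new? C2-C1 forms between the two carbon skeletons, and N8-H1 forms between the amino nitrogen and the hydrogen from propene. What stands on the right? In `[H]/N=[C:2](\C)[C:1](=C)C`, C2 now bears C1 in place of N8, and C1 bears C2 in place of H1. The other product is ammonia, `[NH3:8]`, with H1 as the third hydrogen on N8.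

Both barriers count from the separated molecules, at B3LYP-D3(BJ)/def2-SVP, with geometries and harmonic frequencies of that level, as ideal gases at 298.15 K and 1 atm each; in this class two molecules meet at the saddle point. From electronic to Gibbs free energy a barrier adds three changes: zero-point energy, thermal enthalpy, and entropy times minus the temperature. A correction of +10.6 kcal/mol leads from this step's barrier of 73.0 kcal/mol in electronic energy to 83.6 kcal/mol in free energy. At the saddle point the two partners travel and tumble as one body; the free motion that is lost shows in the entropy term, +12.5 kcal/mol by itself. Among 130 steps of this class the correction runs from +8.3 kcal/mol to +11.2 kcal/mol in four cases of five, with +9.7 kcal/mol as its median; the step told here lies inside that range. A margin of 1.5 kcal/mol around the electronic barrier plus 9.7 kcal/mol took in at least four in five of these steps: keep it for a further step. Checked on this step itself: 82.7 kcal/mol from the rule, 83.6 kcal/mol from the calculation, a distance of 0.9 kcal/mol, inside the margin.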